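Student: Which bonds are new in this step, and which are gone?

Tutor: Start with the drawing, `O=[C:3]=[CH:1]F.C1C[CH:2]=[CH:5]1>>O=[C:3]1[C@@H:1](F)[C@H:2]2CC[C@@H:5]12`: a fluorine sits on C1, and an oxygen sits on C3. The step drawn here, read from left to right, is a [2+2] cycloaddition of a ketene with an alkene to a cyclobutanone. The left side holds two molecules. Fluoroketene, `O=[C:3]=[CH:1]F`, has its C1-C3 double bond and its carbon-oxygen double bond meeting at C3. Cyclobutene, `[CH:2]1=[CH:5]CC1`, is a four-membered ring with one double bond, between C2 and C5, and a methylene group stands next to each of these two atoms. The right side holds one molecule, `O=[C:3]1[C@@H:1](F)[C@H:2]2CC[C@@H:5]12`: two four-membered rings that share the C2-C5 bond, one of them the ketone ring of C1, C2, C5 and C3. Two bonds form: C1-C2 joins the fluorine-bearing carbon to one ring carbon of cyclobutene, and C3-C5 joins the carbonyl carbon to the other. C1-C3 drops to a single bond, and C5-C2 drops to a single bond. The fluorine on C1 now stands next to the carbonyl carbon C3, and C1, C2 and C5 are drawn as stereocentres.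

For both reaction energies the reactant side's energy is taken off the product side's: a difference between the separate, relaxed molecules of the two sides; energies, geometries and harmonic frequencies alike come from B3LYP-D3(BJ)/def2-SVP, gas phase; throughout this class two molecules become one; free energies are for ideal gases at 298.15 K, each species at 1 atm. This step has an electronic reaction energy of -46.3 kcal/mol; in free energy it stands at -29.5 kcal/mol: a correction of +16.8 kcal/mol. Two molecules end as one, so free motion has turned into vibration: the entropy term alone comes to +13.5 kcal/mol; zero-point energy and thermal enthalpy make up the other +3.3 kcal/mol of the correction. Class aside, over 22,021 computed steps in which two molecules become one, none larger than 28 non-hydrogen atoms, the correction has a median of +18.1 kcal/mol, and four in five lie between +16.1 kcal/mol and +19.7 kcal/mol; a step of an unknown class can go by this: add 18.1 kcal/mol to its electronic reaction energy, give or take 2.0 kcal/mol. That margin comes from the classes counted, most of them cycloadditions, and does not hold for every class: many steps that join two molecules add only about 15 kcal/mol. Among 85 counted steps of this class the median correction is +17.1 kcal/mol; +16.0 kcal/mol to +18.3 kcal/mol holds four in five; the step told here stands inside that range. The reaction energy in free energy of a further step of this class is estimated by its electronic reaction energy plus 17.1 kcal/mol, the margin being 1.2 kcal/mol, as far as that range reaches from the median; the two margins come from how far the corrections scatter; the error of the level itself is in neither. The coarser rule, worked on this step, gives -28.2 kcal/mol where the calculation has -29.5 kcal/mol: 1.3 kcal/mol apart, inside the coarser rule's margin of 2.0 kcal/mol. By the class's median, -46.3 kcal/mol plus 17.1 kcal/mol, the estimate for this step is -29.2 kcal/mol: a gap of 0.3 kcal/mol to the computed -29.5 kcal/mol, inside the class's margin of 1.2 kcal/mol; the nearer estimate is the class's.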